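`N#CC[N:7]=[N+:1]=[N-:3].CC(C)(C)[CH:5]=[CH2:9]`

Let us start with the ring of atoms in which the bonds change, and you can trace it with a finger as we go. It has five members: N7, N1 and N3 from the azide `N#CC[N:7]=[N+:1]=[N-:3]`, and C5 and C9 from the alkene `CC(C)(C)[CH:5]=[CH2:9]`. In the azide, N7 carries the cyanomethyl group, N1 is the middle nitrogen with the formal positive charge, and N3 is the end nitrogen with the formal negative charge. In the alkene, C5 carries the tert-butyl group and C9 is the methylene end.

What has to happen to reach the product `CC(C)(C)[C@H:5]1[N:7](CC#N)[N:1]=[N:3][CH2:9]1`? Two new bonds are needed: N7-C5 forms and N3-C9 forms. Inside the partners, N7-N1 drops to a single bond and C5-C9 drops to a single bond. The product is a five-membered ring that keeps a double bond between N1 and N3, with the tert-butyl carbon next to the substituted nitrogen.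

That leaves you with several questions. Where on the path does the transition state lie? How high is it? Do the bonds change in a single sweep or in separate episodes? And where do the two new bonds stand at chosen points along the way?

Two conventions come next, and then we walk. On energies, barriers are counted from the complex of the two partners; unless something else is named they are given in electronic energy, in the gas phase, at B3LYP-D3(BJ)/def2-SVP. On bonding, bond orders are Wiberg bond orders in the IAO basis.

Look at the two gaps between the partners, the one from N7 to C5 and the one from N3 to C9. How wide are they near the reactant end? The computed path tells you that at 26% of the stretch of the path in which the bonds change the electronic energy at B3LYP-D3(BJ)/def2-SVP in the gas phase is 13.7 kcal/mol above the complex of the two partners, with N7-C5 at 2.42 Å (bond order 0.13), N3-C9 at 2.31 Å (0.18).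

Now, where is the top? In the calculation, the transition state lies at 44% of the stretch of the path in which the bonds change. As a description of that place, judged by how far the bond changes have come, the transition state is early. And the height? The saddle point stands for a barrier of 16.1 kcal/mol in electronic energy above the complex of the two partners at B3LYP-D3(BJ)/def2-SVP in the gas phase. Recomputing the energy on the same geometries yields a barrier of 21.0 kcal/mol in electronic energy above the complex of the two partners at ωB97M-V/def2-TZVP//B3LYP-D3(BJ)/def2-SVP in the gas phase.

What about the manner of the change? Here along the path the bonds change in one stage. You can also ask for the midpoint of each new bond. For the bond at the tert-butyl carbon, N7-C5 is half changed at 62% of the stretch of the path in which the bonds change. For the bond at the methylene end, N3-C9 is half changed at 51% of that stretch.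

Finally, move on toward the product end and look again at the same two contacts, now with the ring closing around them. What do their lengths and bond orders look like there, and where is the energy? The calculation finds that at 76% of the stretch of the path in which the bonds change the electronic energy at B3LYP-D3(BJ)/def2-SVP in the gas phase is 3.5 kcal/mol above the complex of the two partners, with N7-C5 at 1.95 Å (bond order 0.65), N3-C9 at 1.63 Å (0.86).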